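`CC[S+:2]([CH2:5][CH3:1])[CH-:7]c1ccncc1>>[CH2:1]=[CH2:5].CC[S:2][CH2:7]c1ccncc1`

`CC[S+:2]([CH2:5][CH3:1])[CH-:7]c1c(F)c(F)c(F)c(F)c1F>>[CH2:1]=[CH2:5].CC[S:2][CH2:7]c1c(F)c(F)c(F)c(F)c1F`

The pair shown is made of two reactions of a single class: each time, from left to right as drawn, an alpha',beta elimination of a free sulfonium ylide over five centres, the ylide carbon taking the beta hydrogen, giving an alkene and a sulfide.

In the 4-pyridyl member and the pentafluorophenyl member alike, the left-hand side is one molecule, a sulfonium ylide. S2 bears a formal positive charge and is bonded to C7, to C5 of one ethyl group and to a second ethyl group. C7 bears a formal negative charge and one hydrogen, and C1, the methyl end of the ethyl group that holds C5, carries the former H1. The right-hand side is two neutral molecules: ethene, made up of C1 and C5, and a sulfide, in which S2 is bonded to C7 and to the second ethyl group. One bond on the right-hand side is absent from the left-hand side: H1-C7. Two bonds of the left-hand side are gone: H1-C1 and C5-S2. C1-C5, drawn single on the left-hand side, is drawn double on the right-hand side.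

The one group changed is the ring on C7. In the 4-pyridyl member it is a six-membered ring with one nitrogen atom, joined to C7 through the ring carbon opposite that nitrogen. In the pentafluorophenyl member it is a six-membered carbon ring joined to C7 through one ring carbon, with a fluorine atom on each of the other five. On each side the group is bonded directly to C7, an atom whose bonds change, and on the right-hand side it belongs to the sulfide.

Reactants and products keep the structures optimised at B3LYP-D3(BJ)/def2-SVP, at whichever level their energy is computed; both reaction energies are defined alike: the difference between the separate, relaxed molecules of the two sides, with the left-hand side subtracted; only the level changes; the reaction energies stay electronic and in the gas phase; which member has the lower, that is the more negative, reaction energy is said only for differences above 1.0 kcal/mol.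

For the reaction energy at M06-2X/def2-TZVP the calculation returns -16.0 kcal/mol for the 4-pyridyl member and -17.6 kcal/mol for the pentafluorophenyl member; the pentafluorophenyl member's reaction energy is the lower of the two, by 1.6 kcal/mol.

At ωB97M-V/def2-TZVP the 4-pyridyl member shows a reaction energy of -16.3 kcal/mol, the pentafluorophenyl member one of -18.3 kcal/mol: a difference of 2.0 kcal/mol, and the pentafluorophenyl member lies lower.

The difference, the pentafluorophenyl member's reaction energy less the 4-pyridyl member's, is what a formal exchange would cost or give: the pentafluorophenyl member's reaction forwards together with the 4-pyridyl member's backwards.

The 4-pyridyl member's reaction energy shifts by -0.3 kcal/mol between M06-2X/def2-TZVP and ωB97M-V/def2-TZVP; the pentafluorophenyl member's shifts by -0.7 kcal/mol; that takes the difference from -1.6 kcal/mol to -2.0 kcal/mol: a change of 0.4 kcal/mol.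

For 45 counted pairs from 38 reactions of the class, one reaction energy shifts by 0.9 kcal/mol and a pair's difference by 0.4 kcal/mol (median sizes); in eight pairs out of ten the difference changes by 0.9 kcal/mol at most; a lower member is named at M06-2X/def2-TZVP in 30 pairs; at ωB97M-V/def2-TZVP that member stays lower in 27, gives way in none, and the call is too close in 3; the pairs counted for the class include this pair.

If a pair is a new one of this class, carry the difference at M06-2X/def2-TZVP over unchanged; eight times out of ten the difference at ωB97M-V/def2-TZVP lies within 0.9 kcal/mol of that; in 27 of the 30 ranked pairs the lower member stays the same; for a single reaction energy the median shift is 0.9 kcal/mol: at least twice a difference's 0.4 kcal/mol; agreement between the two settings is counted; the accuracy of either level is a separate matter.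

This pair's own difference changes by 0.4 kcal/mol between the two settings, within the rule's 0.9 kcal/mol; the pentafluorophenyl member stays the lower member, at M06-2X/def2-TZVP and at ωB97M-V/def2-TZVP.

How often such an estimate holds was counted on some computed cases of the class; for further cases it may hold less often.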